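`O(C)C1=C(C(C=C(C1=O)[CH2:8][C:3]1([OH:4])[CH2:7][CH2:5][CH2:6][CH2:2][CH2:1]1)=O)C(C)C`

Both sides of this step keep every bond, the same saturated carbon ring, the hydroxyl O4 and the methylene C8 on the ring carbon C3, and the same quinone ring carrying its methoxy and isopropyl groups. Here is the compound, drawn once for both ends: `O(C)C1=C(C(C=C(C1=O)[CH2:8][C:3]1([OH:4])[CH2:7][CH2:5][CH2:6][CH2:2][CH2:1]1)=O)C(C)C`

No bond forms or breaks: this is a cyclohexane ring leaving its chair. Read round the ring from the carbon that carries both substituents, the moving atoms run C3-C7-C5-C6-C2-C1, and the C1-C3 bond closes the loop. OrbMol v2 (a neural network potential) provided both energies and geometries. C8 on C3 is equatorial and O4 on C3 is axial in the starting chair. The path starts from this chair, which need not be the lower one. The ring begins as a chair and finishes as a twist-boat.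

The forecaster began from plain cyclohexane and took its barrier and twist-boat as anchors, reasoning that an end of the ring had to pass through a half-chair-like region with several torsions near eclipsing at once. It judged that the substituents would shift those anchors only slightly. It reasoned that the doubly substituted C3 carried some gauche strain and a compressed exocyclic angle, which the flexing ring would partly release, and that the hydroxyl would shed its syn-axial hydrogen contacts in the twist form, both trimming the barrier and the end point a little. Against that, it allowed that C8 might pick up gauche contacts with C2 and C5, though it thought the side chain could rotate away at small cost. It treated the quinone as a spectator, apart from a possible weak hydrogen bond from the hydroxyl to a nearby carbonyl that added some uncertainty, and it dismissed the isopropyl and methoxy groups as too remote. It committed to a barrier slightly under the parent value and a twist-boat slightly lower than in the parent ring.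

Gas-phase electronic energy is meant, counted from the starting form, where nothing else is named. Leaving the chair costs a barrier of 11.7 kcal/mol in electronic energy. The barrier comes from a single initial conformer. On the barrier in electronic energy the forecaster said 10.2 kcal/mol, which is 1.5 kcal/mol too low. Adding thermal terms gives a free energy barrier of 11.5 kcal/mol at 298 K (low modes treated after Grimme). The path also carries 5.8 kcal/mol in electronic energy for the reverse step. Counted from the start, the final form is 5.9 kcal/mol higher in electronic energy. The guess for the end minus the start in electronic energy, 5.4 kcal/mol, proved 0.5 kcal/mol too low. In free energy at 298 K the end lies at 5.6 kcal/mol against the start. The total pucker of the ring moves from 0.57 Å through 0.58 Å at the top to 0.79 Å. The potential was built to copy ωB97M-V/def2-TZVPD. The quinone ring rides along on C8 through all of this, still joined to the ring at C3. The opposite chair lies beyond this step and was left out.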